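`CO[c:6]1[cH:9][cH:5][cH:4]c(=O)[o:2]1.CO[C:10]#[C:8]C`

Which bonds have to be made, and which broken, to join C4 and C6 of the ring to C8 and C10 of the alkyne? The step as drawn is `CO[c:6]1[cH:9][cH:5][cH:4]c(=O)[o:2]1.CO[C:10]#[C:8]C>>CO[C@:6]12[CH:9]=[CH:5][C@H:4](C(=O)[O:2]1)[C:8](C)=[C:10]2OC`. As drawn, from left to right, this step is a Diels-Alder reaction of a 2-pyrone with an alkyne. Two bonds form, C4-C8 and C6-C10, and no bond breaks as drawn. The pyrone `CO[c:6]1[cH:9][cH:5][cH:4]c(=O)[o:2]1` is a six-membered ring of five carbons and the oxygen O2, with a carbonyl group on the carbon between O2 and C4. C4 carries a hydrogen; C6 is bonded to O2 and carries a methoxy group. The alkyne `C[C:8]#[C:10]OC` has a methoxy group on C10 and a methyl group on C8. The product `CO[C:10]1=[C:8](C)[C@@H:4]2[CH:5]=[CH:9][C@@:6]1(OC)[O:2]C2=O` is one bicyclic molecule with C4 and C6 as its bridgeheads. Three bridges join them: C5 and C9; the carbonyl carbon and O2, which make up the ring ester; and C8 and C10. Drawn with localised double bonds, the pyrone has them at C4-C5 and C9-C6, and C5-C9 is single. On the product side C4-C5 and C9-C6 are single bonds, C5-C9 is a double bond, and C8-C10, a triple bond in the alkyne, is a double bond. In the product C6 has bonds to O2, C9, C10 and the oxygen of its methoxy group, and C4 has bonds to C5, C8, the carbonyl carbon and its hydrogen. The geometries come from B3LYP-D3(BJ)/def2-SVP and stay the same at both levels; by reaction energy is meant the difference between the separate, relaxed molecules of the two sides; all energies are electronic energies in the gas phase. This step's reaction energy is -34.6 kcal/mol at M06-2X/def2-TZVP and -40.9 kcal/mol at ωB97M-V/def2-TZVP, a shift of -6.3 kcal/mol. In this class, with 389 steps counted, the median shift is -4.9 kcal/mol and eight of ten fall between -5.9 kcal/mol and -4.3 kcal/mol; among those counted, this step lies under that span. For a further step in this class, the class's rule gives that step's reaction energy at ωB97M-V/def2-TZVP as the one at M06-2X/def2-TZVP less 4.9 kcal/mol, give or take 1.0 kcal/mol, as far as that span reaches from the median; the margin is on the shift between the two levels alone, not on how accurate either level is. Worked on this step, -34.6 kcal/mol less 4.9 kcal/mol makes -39.5 kcal/mol; the value computed at ωB97M-V/def2-TZVP is -40.9 kcal/mol; the two values lie 1.4 kcal/mol apart, outside the margin.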